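The acetoxy member is drawn as `CC(=O)O[C:2]1=[CH:9][S:4][C@H:1]1C>>CC(=O)O/[C:2]([CH:9]=[S:4])=[CH:1]\C`, and the 4-methoxyphenyl member as `COc1ccc([C:2]2=[CH:9][S:4][C@@H:1]2C)cc1>>COc1ccc(/[C:2]([CH:9]=[S:4])=[CH:1]\C)cc1`.

The two reactions drawn here belong to one class: read from left to right, each is a four-electron ring opening of a 2H-thiete.

The single change between the two structures is the group on C2: the acetoxy member carries an acetate ester bonded through its oxygen there, and the 4-methoxyphenyl member a benzene ring bonded directly to C2, with a methoxy group at the para position. Each reactant has a four-membered ring of C1, C2, C9 and S4. C2 and C9 share the ring double bond, C9 bears one hydrogen and is bonded to S4, and S4 closes the ring to C1, a saturated carbon bearing one hydrogen and a methyl group. In both reactions S4-C1 breaks; no bond forms. S4-C9 rises to a double bond, C2-C1 rises to a double bond, and C9-C2 drops to a single bond. The varied group stands on no atom of the breaking bond: C2 is bonded directly to C1, one end of that bond. Each product is an open chain, a thioaldehyde with S4 doubly bonded to C9, and C9 attached to C2, the alkene carbon that keeps the varied group. C1, with its methyl group, is the other alkene carbon.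

Both members' barriers are counted from the reactant at its lowest located minimum; which barrier is the lower is said only for gaps over 1.0 kcal/mol; electronic energy and the gas phase apply to every barrier here; the energies at both levels rest on the geometries optimised at B3LYP-D3(BJ)/def2-SVP. For the acetoxy member the barrier at M06-2X/def2-TZVP is 29.7 kcal/mol, for the 4-methoxyphenyl member it is 27.9 kcal/mol; the 4-methoxyphenyl member's is the lower by 1.8 kcal/mol. At ωB97M-V/def2-TZVP, the acetoxy member has a barrier of 29.6 kcal/mol and the 4-methoxyphenyl member one of 27.7 kcal/mol, a gap of 1.9 kcal/mol with the 4-methoxyphenyl member as the lower. Set against M06-2X/def2-TZVP, ωB97M-V/def2-TZVP moves the acetoxy member's barrier by -0.1 kcal/mol and the 4-methoxyphenyl member's by -0.2 kcal/mol; the gap, the 4-methoxyphenyl member's barrier less the acetoxy member's, goes from -1.8 kcal/mol to -1.9 kcal/mol: a move of 0.1 kcal/mol. Over 114 counted pairs, made of 91 reactions of this class, the sizes of the moves have these medians: 0.2 kcal/mol for a barrier, 0.1 kcal/mol for a gap; for eight of ten gaps the move is 0.7 kcal/mol or less; among the 71 pairs with a called gap at M06-2X/def2-TZVP the order is the same at ωB97M-V/def2-TZVP for 71, the other way round for none and too close to call for none; this pair is among those counted. As for a further pair of this class, carry the gap over from M06-2X/def2-TZVP to ωB97M-V/def2-TZVP unchanged and allow 0.7 kcal/mol, which covers eight cases of ten; a barrier by itself moves by 0.2 kcal/mol in the median, at least twice as far as a gap (0.1 kcal/mol); these numbers leave aside how near either level comes to the truth. For this pair the gap's move is 0.1 kcal/mol: within the 0.7 kcal/mol that covers eight cases of ten; and the order stands: the lower barrier is the 4-methoxyphenyl member's at M06-2X/def2-TZVP and at ωB97M-V/def2-TZVP.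

How often such an estimate holds was counted on some computed cases of the class; for further cases it may hold less often.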